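What could the forecaster see, and what could it not? It saw the structures, the bonds that change, the level and the medium, and it saw no number from the calculation. The step as drawn is `CCC[N:3](C)C.CC(=O)[CH2:1][Br:5]>>CCC[N+:3](C)(C)[CH2:1]C(C)=O.[Br-:5]`. The step drawn here, read from left to right, is a Menshutkin reaction (an amine with an alkyl halide). Partner A is `CCC[N:3](C)C`, which bears N3, and partner B is `CC(=O)[CH2:1][Br:5]`, which bears C1 and Br5. Anyone can read off the drawing that N3 carries a propyl group and two methyl groups, and that C1 is a methylene end lying between Br5 and the carbonyl carbon. N3-C1 forms, C1-Br5 breaks, N3 ends with a formal positive charge and Br5 departs as a bromide ion. What has to be known is how high the barrier stands, how long the two changing bonds are at the transition state, and where on the path that state lies.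

The forecaster reasoned that the carbonyl group beside C1 would be the decisive feature. It reasoned that the pi system of that group would overlap with the forming and breaking bonds at the transition state. That overlap should bring the barrier below that of a simple primary alkyl bromide. The forecaster judged the amine a good nucleophile, and it thought that the propyl chain could rotate away from the approach of the nitrogen. The forecaster guessed a definite barrier above the separated molecules from these factors. C1-Br5 should be stretched noticeably at the transition state and should still be unbroken. N3-C1 should still be long at that point. The forecaster guessed a value for each of the two lengths. The forecaster pictured a relatively symmetric transition state. It concluded that this state would be central.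

How many stages does the path have? In the calculation, the path has a single stage. How high is the climb, and in what currency? The convention has to be fixed first: energies are given in electronic energy at PBE0-D3(BJ)/def2-TZVP//B3LYP-D3(BJ)/ma-def2-SVP (with p functions on hydrogen) in a conductor-like polarizable continuum model of acetonitrile, unless something else is named, and a barrier is counted from the separated molecules; the geometries were optimised in that medium too. The drawn step comes with a -24.3 kcal/mol reaction energy in electronic energy between the separate, relaxed molecules of the two sides at PBE0-D3(BJ)/def2-TZVP//B3LYP-D3(BJ)/ma-def2-SVP (with p functions on hydrogen) in a conductor-like polarizable continuum model of acetonitrile. For the climb to the saddle point, the calculation arrives at a barrier in electronic energy above the separated molecules at PBE0-D3(BJ)/def2-TZVP//B3LYP-D3(BJ)/ma-def2-SVP (with p functions on hydrogen) in a conductor-like polarizable continuum model of acetonitrile that comes to 5.4 kcal/mol. The blind forecast of 14.0 kcal/mol for the barrier in electronic energy above the separated molecules at PBE0-D3(BJ)/def2-TZVP//B3LYP-D3(BJ)/ma-def2-SVP (with p functions on hydrogen) in a conductor-like polarizable continuum model of acetonitrile was 8.6 kcal/mol too high.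

What has each partner to pay to reach the saddle point? The electronic distortion energy of partner A at B3LYP-D3(BJ)/ma-def2-SVP (with p functions on hydrogen) in a conductor-like polarizable continuum model of acetonitrile, 1.1 kcal/mol, is smaller than that of partner B, 16.4 kcal/mol. The return on that outlay is an electronic interaction energy of -16.8 kcal/mol between the two distorted partners at the transition state at B3LYP-D3(BJ)/ma-def2-SVP (with p functions on hydrogen) in a conductor-like polarizable continuum model of acetonitrile.

Which frontier orbitals are the ones to ask about? The calculation places the HOMO of partner A at -5.7 eV at B3LYP-D3(BJ)/ma-def2-SVP (with p functions on hydrogen). Opposite it stands the LUMO of partner B at -2.0 eV at B3LYP-D3(BJ)/ma-def2-SVP (with p functions on hydrogen). The gap from the HOMO of partner A to the LUMO of partner B at B3LYP-D3(BJ)/ma-def2-SVP (with p functions on hydrogen), 3.8 eV, is smaller than the gap from the HOMO of partner B to the LUMO of partner A at B3LYP-D3(BJ)/ma-def2-SVP (with p functions on hydrogen), 7.8 eV.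

Does charge pass between the partners at the saddle point? The terms must be fixed before that can be answered: by bond order is meant the Wiberg bond order in the IAO basis, by charge the IAO charge, at B3LYP-D3(BJ)/ma-def2-SVP (with p functions on hydrogen). Partner A has given up 0.31 e of charge at the transition state, and partner B has taken up 0.31 e of charge at the transition state.

Now the geometry of the two changing bonds. The breaking bond starts from a C1-Br5 distance of 2.00 Å at the reactant end of the path. The optimised structure of the saddle point has a C1-Br5 distance of 2.37 Å at the transition state. The forecast of 2.40 Å for C1-Br5 was 0.03 Å too long, which counts as a hit. The forming bond has its end point in an N3-C1 distance of 1.51 Å at the product end of the path. At the saddle point the computed structure has an N3-C1 distance of 2.28 Å at the transition state. The forecast of 2.15 Å for N3-C1 was 0.13 Å too short, which counts as a hit.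

Lengths say where the atoms sit, so how far has each bond changed? The saddle point carries N3-C1 with a bond order of 0.28 and C1-Br5 with a bond order of 0.53. N3-C1 has covered 29% of the way to its product bond order, and C1-Br5 has covered 44% of the way to its product bond order. On average the two forming and breaking bonds stand at 37% of their change in bond order. The structure also has a synchronicity of 0.80 at the transition state. Where, then, does the saddle point stand on the path? The blind forecast that the transition state would be central does not hold: the transition state is early.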